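The ring of atoms in which the bonds change has five members at the saddle point of the step `C=CC[N+:4](=[CH2:6])[O-:9].C[C:8]#[C:5]C(F)(F)F>>C=CC[N:4]1[CH2:6][C:8](C)=[C:5](C(F)(F)F)[O:9]1`: N4, C6, C8, C5 and O9, in that sequence around the ring. As drawn, from left to right, this step is a 1,3-dipolar cycloaddition of a nitrone to an alkyne. The nitrone `C=CC[N+:4](=[CH2:6])[O-:9]` supplies three of these atoms, in the chain C6, N4, O9. C6 is a methylene end, doubly bonded to N4 and bearing two hydrogens. N4 carries the formal positive charge and also bears an allyl group, attached through that group's methylene carbon. The terminal carbon-carbon double bond of the allyl group stands beyond this methylene carbon and is drawn unchanged in the product. O9 is singly bonded to N4, carries the formal negative charge and bears no other group. The alkyne `C[C:8]#[C:5]C(F)(F)F` supplies the remaining two atoms, C8 and C5, joined by a triple bond. Each of these carbons bears one substituent: C8 a methyl group and C5 a trifluoromethyl group. The two ends of the alkyne therefore differ, and the drawn product shows which end goes where.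

Two bonds form in this step. C6-C8 forms between the methylene end of the nitrone and the alkyne carbon bearing the methyl group. O9-C5 forms between the oxygen of the nitrone and the alkyne carbon bearing the trifluoromethyl group. C6-N4 drops to a single bond, and C8-C5 drops to a double bond. N4-O9 is drawn as a single bond on both sides of the arrow, and no bond is drawn as broken. The formal charges on N4 and O9 are absent from the product `C=CC[N:4]1[CH2:6][C:8](C)=[C:5](C(F)(F)F)[O:9]1`. In this product, N4 keeps its allyl group and is bonded to both C6 and O9. C6 is a ring methylene between N4 and C8. C8 keeps its methyl group, and C5 keeps its trifluoromethyl group and is bonded to O9. The double bond between C8 and C5 carries no hydrogen at either carbon. Energies are electronic, at B3LYP-D3(BJ)/def2-SVP in the gas phase, counted from the complex of the two partners; how far a bond has come means the share made of its change in Wiberg bond order between the path's two ends. The barrier comes to 12.3 kcal/mol, the reaction energy to -44.6 kcal/mol. At the saddle point C6-C8 measures 2.20 Å (bond order 0.33) and O9-C5 measures 2.11 Å (bond order 0.30). The 223 steps of its class, computed alike, have a median of 31% for how far the two forming bonds have come at the saddle point, and eight of ten lie between 28% and 33%; here it is 31% on the mean: this step lies inside that span. Halved at the median of their reaction energies, -43.3 kcal/mol, these steps show a median of 29% at the saddle points of the more downhill half and of 32% in the other half: in this class the bonds have come less far at the saddle points of the more downhill steps; this step is of the more downhill half. Three classes, computed alike and ordered by their median reaction energies, each with that median and, behind it, the median of how far the bonds have come at its saddle points: this step's class, 223 steps: -43.3 kcal/mol, 31%; a [2+2] cycloaddition of two ketenes to a cyclobutane-1,3-dione, 68 steps: -27.8 kcal/mol, 39%; an azide-tetrazole ring closure, 382 steps: +0.9 kcal/mol, 36%. A next step of this step's class has 3 points to allow for around the class's median: eight of ten or more of its steps keep within that; less far the more downhill that next step is. At the more reliable ωB97M-V/def2-TZVP the median reaction energy for the azide-tetrazole ring closure would be about -5 kcal/mol in place of +0.9 kcal/mol, so over half of the steps counted for it are downhill, not uphill.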